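What do the drawn structures alone say? The reactant `C=[C:8]([C:9](C)=O)/[C:6](C)=[CH:1]\N` is one chain of carbons. C1 bears the amino group and one hydrogen, and is drawn with a double bond to C6. C6 bears a methyl group. C8 bears a terminal methylene group and the acetyl group, whose carbonyl carbon is C9.

Which bonds must change? In all three channels C9-C8 breaks. In channel 2, `C=[C:8]([C:9](C)=O)/[C:6](C)=[CH:1]\N>>C=[C:8]1[C@H:1](N)[C@:6]1(C)[C:9](C)=O`, C9-C6 forms and C8-C1 forms, so a three-membered ring closes, and C6-C1 drops to a single bond. In channels 1 and 3, C9-C1 forms, C8-C6 rises to a double bond and C6-C1 drops to a single bond. The products are `C=[C:8]=[C:6](C)[CH:1](N)[C:9](C)=O` and `C=[C:8]=[C:6](C)[C@@H:1](N)[C:9](C)=O`, the second drawn with a fixed configuration at C1. These two channels are one and the same reaction, which gives both enantiomers, and any gap between their numbers comes only from the shapes of the structures computed, not from the hand or stereo mark drawn. In each channel the reacting atoms make a ring of four atoms at the saddle point.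

What would one say without a calculation? The forecaster reasoned, mistakenly, that the amino group makes C1 the nucleophilic terminus that could reach the electrophilic C9; in this enamine the nucleophilic carbon is C6. It thought that channels 1 and 3 are the same event seen from two sides of C1, and that their barriers should lie close together. The forecaster expected that channel 1 would sit slightly below channel 3. The forecaster argued that channel 2 would have to bend the chain sharply toward a small ring with a quaternary C6, and, from its mistaken view of the enamine, that the migrating acetyl group would get little help from the amino group there, which is probably wrong, as the amino group donates to C6. The forecaster judged that channel 2 would therefore be the highest.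

How far have the bonds come at each saddle point? A convention is needed here: by bond order is meant the Wiberg bond order in the IAO basis, by charge the IAO charge, at B3LYP-D3(BJ)/def2-SVP on the data set's geometries. For channel 2 the calculation gives this much: on average the three forming and breaking bonds stand at 49% of their change in bond order at the transition state of channel 2. Among its three bonds, at the transition state of channel 2, C9-C8 is less advanced than C9-C6, and at the transition state of channel 2, C9-C8 is further along than C8-C1. For channel 1, on average the two forming and breaking bonds stand at 50% of their change in bond order at the transition state of channel 1, and at the transition state of channel 1, C9-C1 is less advanced than C9-C8. For channel 3, on average the two forming and breaking bonds stand at 49% of their change in bond order at the transition state of channel 3, and at the transition state of channel 3, C9-C1 is less advanced than C9-C8. On the position of the saddle points the calculation finds that the transition state is central in all three channels.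

Where does the charge sit on the migrating carbon? The calculation gives 0.34 e on C9 at the transition state of channel 2, 0.37 e on C9 at the transition state of channel 1 and 0.36 e on C9 at the transition state of channel 3.

How high are the barriers, and on what footing? On the energies: what follows is electronic energy at B3LYP-D3/TZVP in the gas phase wherever nothing else is named, with each barrier counted from the reactant as the data set optimised it on its own. The energies are the RGD1 data set's own, at B3LYP-D3/TZVP; the set assigned each saddle point to its reaction with a trained classifier and reports no path followed from any of them at a DFT level; bond orders and charges are ours, at B3LYP-D3(BJ)/def2-SVP on the data set's geometries. On the ranking of the three channels, the blind forecast that the barriers would rise in the order channel 1, channel 3 and channel 2 holds as far as the calculation tells them apart: in rising order of the barrier in electronic energy at B3LYP-D3/TZVP in the gas phase (above the reactant as the data set optimised it on its own): channel 3, 73.8 kcal/mol, and channel 1, 74.7 kcal/mol, about the same; channel 2, 84.4 kcal/mol. For the two acetyl shifts to C1 the calculation finds that the barrier in electronic energy at B3LYP-D3/TZVP in the gas phase (above the reactant as the data set optimised it on its own) of channel 3 and that of channel 1 lie 0.9 kcal/mol apart, which counts as about the same. On these two, channel 3 and channel 1 lie too close to rank, and as they are the same reaction there is no winner to name. Against the ring closure, the barrier in electronic energy at B3LYP-D3/TZVP in the gas phase (above the reactant as the data set optimised it on its own) of channel 3 lies 10.6 kcal/mol below that of channel 2. What do the product sides cost? The calculation puts them in rising order of the reaction energy in electronic energy at B3LYP-D3/TZVP in the gas phase (between the molecules of the two sides, each as the data set optimised it on its own): channel 1, 17.1 kcal/mol, and channel 3, 17.1 kcal/mol, about the same; channel 2, 21.8 kcal/mol.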